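Here is a small ring with an ethyl group on it: what happens to its bonds, and what can I say of the barrier of a next step of this kind?

Begin with the groups on the ring, as drawn in `CC[C@H:8]1[CH2:9][CH:7]=[N:5]1>>CC/[CH:8]=[N:5]/[CH:7]=[CH2:9]`: an ethyl group and one hydrogen sit on C8, two hydrogens on C9, one hydrogen on C7, and N5 carries no substituent. The step drawn here, read from left to right, is a four-electron ring opening of a 1-azetine.

The reactant, `CC[C@H:8]1[CH2:9][CH:7]=[N:5]1`, is a four-membered ring of one nitrogen and three carbons. Going round it, C8 is bonded to C9 and to N5, C9 is bonded to C7, and C7 is joined to N5 by the one double bond of the ring. C8 is the one stereocentre of the molecule, and C9 is a methylene group placed between C8 and C7.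

Now take the bonds one at a time. C9-C8, a single bond between the methylene group and the stereocentre, breaks, and that opens the ring. No new bond appears between atoms that were apart in the reactant. N5-C8, drawn single in the ring, rises to a double bond. C9-C7, also drawn single, rises to a double bond. C7-N5 drops to a single bond.

The product, `[CH2:9]=[CH:7]/[N:5]=[CH:8]/CC`, is an open chain in which N5 bears a double bond to C8 and a single bond to C7. C8 now bears the ethyl group and one hydrogen, its stereocentre gone, and C9 is a terminal methylene group.

On geometries from B3LYP-D3(BJ)/def2-SVP throughout: electronic energies in the gas phase, with barriers from the reactant at its lowest located minimum. At B3LYP/def2-SVP this step's barrier is 31.8 kcal/mol, at B3LYP-D3(BJ)/def2-SVP 31.9 kcal/mol: a move by +0.1 kcal/mol. In its class, 328 steps computed alike, the same change comes to -0.3 kcal/mol in the median and to between -1.3 kcal/mol and +0.3 kcal/mol in eight of ten: this step lies inside that span. A small median move, -0.3 kcal/mol: on a next step of this class computed alike allow for 1.0 kcal/mol around the barrier at B3LYP/def2-SVP with the median added: so near the sum came to the barrier at B3LYP-D3(BJ)/def2-SVP in eight of ten or more of these steps. Held against this step: the sum, 31.5 kcal/mol, lies 0.4 kcal/mol from the barrier at B3LYP-D3(BJ)/def2-SVP, 31.9 kcal/mol: inside the allowance.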